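Question: for the reaction `C[CH2:6]C.[H]/N=C/[N+:8]([C-:9]=C)=[CH2:5]>>[H]/N=C/[N:8]([C:9](=C)[CH:6](C)C)[CH3:5]`, how do the bonds change along the path, where does the transition state lie, and how high is the barrier?

The bonds to be made are C6-C9 and C5-H6, the bond to be broken is C6-H6, and C5-N8 drops to a single bond. C6 is the central carbon of the propane `C[CH2:6]C`, and H6 is one of the hydrogens on it. In the other reactant, `[H]/N=C/[N+:8](=[CH2:5])[C-:9]=C`, N8 carries a formal plus charge and C9 a formal minus charge. N8 is joined by a double bond to the methylene carbon C5, by a single bond to C9, and by a single bond to the imine carbon. C9 in turn carries a terminal methylene group through a double bond.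

Now the product, `[H]/N=C/[N:8]([CH3:5])[C:9](=C)[CH:6](C)C`. Both formal charges are gone. C5 has become a methyl group on N8, and it holds the former H6. C9 keeps its double bond to the terminal methylene group and carries C6, which is now the central carbon of an isopropyl group. So H6 passes from C6 to C5, and C6 ends up bonded to C9.

Three questions are open. Do the two bonds that form and the one that breaks change together or one after the other? Where on the path does the transition state lie? How high is the barrier?

Energies are given in electronic energy at B3LYP-D3(BJ)/def2-SVP in the gas phase, unless something else is named, and a barrier is counted from the complex of the two partners. Throughout, by bond order is meant the Wiberg bond order in the IAO basis, by charge the IAO charge.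

The bonds C6-C9, C5-H6 and C6-H6 are the ones to look at near the start of the stretch: at 2% of the stretch of the path in which the bonds change the electronic energy at B3LYP-D3(BJ)/def2-SVP in the gas phase is 15.4 kcal/mol above the complex of the two partners, with C6-C9 at 2.65 Å (bond order 0.04), C5-H6 at 1.90 Å (0.06), C6-H6 at 1.09 Å (0.87).

Where is the top of the climb? The transition state comes at 32% of the stretch of the path in which the bonds change. The same bonds are the ones to look at on this saddle point. At 32% of the stretch of the path in which the bonds change the electronic energy at B3LYP-D3(BJ)/def2-SVP in the gas phase is 26.4 kcal/mol above the complex of the two partners, with C6-C9 at 2.46 Å (bond order 0.30), C5-H6 at 1.44 Å (0.41), C6-H6 at 1.32 Å (0.52). Judged by how far the bond changes have come, the transition state is early.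

The climb comes out as a 26.4 kcal/mol barrier in electronic energy above the complex of the two partners at B3LYP-D3(BJ)/def2-SVP in the gas phase. Beside it stands a 29.8 kcal/mol barrier in electronic energy above the complex of the two partners at ωB97M-V/def2-TZVP//B3LYP-D3(BJ)/def2-SVP in the gas phase.

Now the question of sequence. Along the path the bonds change in one stage. Bond by bond, C6-C9 reaches half of its change at 39% of the stretch of the path in which the bonds change, C5-H6 reaches half of its change at 33% of that stretch, and C6-H6 reaches half of its change at 33% of that stretch.

Beyond the transition state, the bonds C6-C9, C5-H6 and C6-H6 come up once again. At 98% of the stretch of the path in which the bonds change the electronic energy at B3LYP-D3(BJ)/def2-SVP in the gas phase is 29.2 kcal/mol below the complex of the two partners, with C6-C9 at 2.00 Å (bond order 0.85), C5-H6 at 1.09 Å (0.94), C6-H6 at 2.28 Å (0.01). The point at 98% of that stretch is not the path's end: its energy stands 45.5 kcal/mol above the minimum at the product end of the path. The calculation gives a reaction energy in electronic energy between the minima at the two ends of the path at B3LYP-D3(BJ)/def2-SVP in the gas phase that comes to -74.7 kcal/mol.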